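In `CO[C:7]1=[CH:3]C[CH:1]=[CH:5]1` a methoxy group sits on C7, and C7 is bonded to C3 and C5 in a five-membered ring. C3-C7 and C5-C1 are drawn as double bonds, and a methylene carbon links the ring atoms C3 and C1. In `[CH2:4]=[CH:2]C#N` a cyano group sits on C2, and its neighbour C4 is a methylene end. As drawn, from left to right, this step is a Diels-Alder reaction. In this step the new bonds C3-C2 and C1-C4 form, C7-C5 rises to a double bond, and C3-C7, C5-C1 and C2-C4 drop to single bonds. At the transition state the reacting atoms form a ring of six atoms, and its shape is endo.

One would expect the methoxy group on C7 to raise the filled frontier orbital of the diene. The forecaster reasoned that the cyano group on C2 would withdraw electrons from the alkene. Such a pairing should bring the barrier down. A diene locked by its ring should add readily as well. For the reaction energy, the forecaster reasoned that turning two pi bonds into two sigma bonds would make the step exothermic. It expected the conjugation lost from the two reactants to cost little.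

How high is the barrier, and what is the reaction energy? Unless something else is named, an energy here is an electronic energy at ωB97M-V/def2-TZVP on geometries from B3LYP-D3(BJ)/def2-SVP in the gas phase, and a barrier is counted from the separated molecules. For this saddle point the calculation has a barrier in electronic energy above the separated molecules at ωB97M-V/def2-TZVP//B3LYP-D3(BJ)/def2-SVP in the gas phase that comes to 14.6 kcal/mol. The blind forecast of 14.0 kcal/mol for the barrier in electronic energy above the separated molecules at ωB97M-V/def2-TZVP//B3LYP-D3(BJ)/def2-SVP in the gas phase lies 0.6 kcal/mol under the calculated value and counts as a hit. Formation of the bicyclic product `COC1=C[C@H]2C[C@@H](C#N)[C@@H]1C2` comes with a reaction energy of -32.8 kcal/mol in electronic energy between the separate, relaxed molecules of the two sides at ωB97M-V/def2-TZVP//B3LYP-D3(BJ)/def2-SVP in the gas phase. For that end of the path, the blind forecast of -34.0 kcal/mol for the reaction energy in electronic energy between the separate, relaxed molecules of the two sides at ωB97M-V/def2-TZVP//B3LYP-D3(BJ)/def2-SVP in the gas phase lies 1.2 kcal/mol under the calculated value and counts as a hit.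

A barrier also depends on where the count starts. The two partners form a complex, and the same saddle point then has a barrier in electronic energy above the complex of the two partners at ωB97M-V/def2-TZVP//B3LYP-D3(BJ)/def2-SVP in the gas phase that comes to 19.5 kcal/mol. Turning to the distance between the two zeros, counted from the complex of the two partners the barrier in electronic energy at B3LYP-D3(BJ)/def2-SVP in the gas phase is 7.0 kcal/mol higher than counted from the separated molecules. Keep basis-set superposition in mind: with a double-zeta basis, partners that sit close use each other's basis functions, so the complex and the saddle point both come out a few kcal/mol too low relative to the separated molecules. The next question is what the same geometries give at other levels of theory. Side by side, the barrier in electronic energy above the separated molecules in the gas phase, always with the saddle point and the minima on both sides as optimised at B3LYP-D3(BJ)/def2-SVP, comes to 8.4 kcal/mol at B3LYP-D3(BJ)/def2-SVP, 14.4 kcal/mol at ωB97X-D/6-311+G(d,p), 12.3 kcal/mol at ωB97X-D/def2-SVP and 14.6 kcal/mol at ωB97M-V/def2-TZVP. In electronic energy in the gas phase, the change from B3LYP-D3(BJ)/def2-SVP to ωB97X-D/def2-SVP//B3LYP-D3(BJ)/def2-SVP raises the barrier, counted from the separated molecules, by 3.9 kcal/mol, while in electronic energy in the gas phase, the change from B3LYP-D3(BJ)/def2-SVP to ωB97X-D/6-311+G(d,p)//B3LYP-D3(BJ)/def2-SVP raises the barrier, counted from the separated molecules, by 5.9 kcal/mol.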